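Which bonds have to be made and broken in `C[C:1](/[CH:7]=[CH:3]/F)=[N+:6]=[N-:8]>>C[C:1]1=[CH:7][C@@H:3](F)[N:8]=[N:6]1`? C3-N8 is the new bond, and the drawing shows no bond lost. The rest is a reshuffling of bonds between atoms that are already joined: C7-C1 rises to a double bond, C3-C7 drops to a single bond, and C1-N6 drops to a single bond. The product carries a five-membered ring, with the methyl group on C1 and the fluorine on C3. The step drawn here, read from left to right, is a 1,5-electrocyclisation of a vinyldiazo compound to a 3H-pyrazole.

What is still open? How high is the pass between these two structures, and does that height have one value at all? Which kind of energy is being quoted, and how much of the answer hangs on the method and on the surroundings? Where does the step end, measured from its start?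

A figure means nothing until its terms are fixed. The level is ωB97M-V/def2-TZVP//B3LYP-D3(BJ)/def2-SVP in the gas phase, the energies are given in electronic energy and a barrier is counted from the reactant at its lowest located minimum, unless something else is named. On those terms the saddle point stands at a barrier that comes to 25.2 kcal/mol above the reactant at its lowest located minimum, in electronic energy at ωB97M-V/def2-TZVP//B3LYP-D3(BJ)/def2-SVP in the gas phase.

That figure treats the nuclei as motionless. What happens once they vibrate? With zero-point energy included, the calculation places the saddle point at a barrier that comes to 24.3 kcal/mol above the reactant at its lowest located minimum, in electronic energy with zero-point energy at ωB97M-V/def2-TZVP//B3LYP-D3(BJ)/def2-SVP in the gas phase. Enthalpy is the next kind to ask about, and it comes out as a barrier that comes to 23.6 kcal/mol above the reactant at its lowest located minimum, in enthalpy at ωB97M-V/def2-TZVP//B3LYP-D3(BJ)/def2-SVP in the gas phase. A free energy needs its own check, and harmonic modes give a barrier that comes to 25.1 kcal/mol above the reactant at its lowest located minimum, in free energy (harmonic, 1 atm) at ωB97M-V/def2-TZVP//B3LYP-D3(BJ)/def2-SVP in the gas phase. How much rests on the low modes? Treated after Grimme, they give a barrier that comes to 25.1 kcal/mol above the reactant at its lowest located minimum, in free energy (low modes after Grimme, 1 atm) at ωB97M-V/def2-TZVP//B3LYP-D3(BJ)/def2-SVP in the gas phase.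

One convention remains to be examined. A standard state fixes the concentration of a dissolved species, or the pressure of a gas, at which its free energy is quoted. Changing it for harmonic modes gives a barrier that comes to 25.1 kcal/mol above the reactant at its lowest located minimum, in free energy (harmonic, 1 M) at ωB97M-V/def2-TZVP//B3LYP-D3(BJ)/def2-SVP in the gas phase. Changing it for the Grimme treatment gives a barrier that comes to 25.1 kcal/mol above the reactant at its lowest located minimum, in free energy (low modes after Grimme, 1 M) at ωB97M-V/def2-TZVP//B3LYP-D3(BJ)/def2-SVP in the gas phase.

Now hold the structures fixed and ask what the method contributes. What do other levels make of the same geometries? On the geometries optimised at B3LYP-D3(BJ)/def2-SVP, the saddle point's and those of the minima on both sides, the barrier in electronic energy above the reactant at its lowest located minimum in the gas phase comes to 25.8 kcal/mol at B3LYP-D3(BJ)/def2-SVP, 23.6 kcal/mol at B3LYP-D3(BJ)/6-31G(d), 29.2 kcal/mol at M06-2X/def2-TZVP and 25.2 kcal/mol at ωB97M-V/def2-TZVP. Against the geometry's own level, going from B3LYP-D3(BJ)/def2-SVP to B3LYP-D3(BJ)/6-31G(d)//B3LYP-D3(BJ)/def2-SVP, in electronic energy in the gas phase, lowers the barrier, counted from the reactant at its lowest located minimum, by 2.2 kcal/mol. Likewise, going from B3LYP-D3(BJ)/def2-SVP to M06-2X/def2-TZVP//B3LYP-D3(BJ)/def2-SVP, in electronic energy in the gas phase, raises the barrier, counted from the reactant at its lowest located minimum, by 3.4 kcal/mol.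

Does a surrounding medium shift the barrier? In one continuum treatment of a first solvent, the barrier, counted from the reactant at its lowest located minimum, moves by 0.2 kcal/mol on the way from the gas phase into a conductor-like polarizable continuum model of acetonitrile, at B3LYP-D3(BJ)/def2-SVP, in electronic energy: the two values count as about the same. In a second treatment, the barrier, counted from the reactant at its lowest located minimum, moves by 0.8 kcal/mol on the way from the gas phase into the SMD (solvation model based on density) continuum model of acetonitrile, at B3LYP-D3(BJ)/def2-SVP, in electronic energy: the two values count as about the same. A further solvent gets the same pair of tests. With the first treatment, the barrier, counted from the reactant at its lowest located minimum, moves by 0.1 kcal/mol on the way from the gas phase into a conductor-like polarizable continuum model of toluene, at B3LYP-D3(BJ)/def2-SVP, in electronic energy: the two values count as about the same. With the second, the barrier, counted from the reactant at its lowest located minimum, moves by 0.5 kcal/mol on the way from the gas phase into the SMD (solvation model based on density) continuum model of toluene, at B3LYP-D3(BJ)/def2-SVP, in electronic energy: the two values count as about the same.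

Where does the step lead? The ring closure has a reaction energy of -14.4 kcal/mol between the minima at the two ends of the path, in electronic energy at ωB97M-V/def2-TZVP//B3LYP-D3(BJ)/def2-SVP in the gas phase. The same step shows a reaction energy of -5.0 kcal/mol between the minima at the two ends of the path, in electronic energy at B3LYP-D3(BJ)/def2-SVP in the gas phase.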